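`C[C:7]#[N+:4][S-:2].C[C:8](C)=[CH:5]c1ccco1>>C[C:7]1=[N:4][S:2][C@@H:5](c2ccco2)[C:8]1(C)C`

`C[C:7]#[N+:4][S-:2].C[C:8](C)=[CH:5]CC#N>>C[C:7]1=[N:4][S:2][C@H:5](CC#N)[C:8]1(C)C`

Each of the two reactions drawn here, read from left to right, is a 1,3-dipolar cycloaddition of a nitrile sulfide to an alkene.

The single change between the two structures is the group on C5, an atom that gains a bond in the reaction: a 2-furyl group in the 2-furyl member, a cyanomethyl group in the cyanomethyl member. The 2-furyl group is a five-membered ring of four carbons and one oxygen, attached through the ring carbon next to that oxygen. The cyanomethyl group is a methylene carbon bearing a cyano group. The nitrile sulfide is the same molecule in both members: C7 carries a methyl group and is triply bonded to N4, which bears the formal positive charge, and N4 is bonded to S2, which bears the formal negative charge. In the alkene, C8 carries two methyl groups and is double-bonded to C5, which carries one hydrogen and the changed group. In both members C7-C8 forms and S2-C5 forms, and no bond breaks. C8-C5 drops to a single bond, and C7-N4 is drawn double in the product. Each product is a five-membered ring of three carbons, one nitrogen and one sulfur. In it, C7 keeps its methyl group, C8 its two methyl groups, and C5 its hydrogen and its 2-furyl or cyanomethyl group.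

Two barriers that lie 1.0 kcal/mol or less apart count as too close to call; all barriers here are electronic energies from one level, B3LYP-D3(BJ)/def2-SVP; either member's barrier starts from the separated molecules; the geometries come from the gas phase for both media. The barriers in the gas phase are 8.4 kcal/mol for the 2-furyl member and 7.2 kcal/mol for the cyanomethyl member, a gap of 1.2 kcal/mol with the cyanomethyl member as the lower. In a conductor-like polarizable continuum model of acetonitrile the barrier is 11.7 kcal/mol for the 2-furyl member and 11.6 kcal/mol for the cyanomethyl member: 0.1 kcal/mol apart, and so too close to call. Between the gas phase and the conductor-like model of acetonitrile the two barriers move by +3.3 kcal/mol (the 2-furyl member) and +4.4 kcal/mol (the cyanomethyl member); taken as the cyanomethyl member's barrier less the 2-furyl member's, the gap is -1.2 kcal/mol in the gas phase and -0.1 kcal/mol in the conductor-like model of acetonitrile, a move of 1.1 kcal/mol. Taking the counted pairs of the class together, 522 pairs of 364 reactions, by size, the median move is 2.9 kcal/mol for a barrier and 0.6 kcal/mol for a gap, and eight gaps of ten move by 1.2 kcal/mol or less; where the gap is called in the gas phase, in 284 pairs, the order holds in the conductor-like model of acetonitrile in 235, turns in 1 and is too close to call in 48; this pair is among those counted. Where a further pair of the class comes in, the gap in the gas phase stands for the gap in the conductor-like model of acetonitrile, give or take 1.2 kcal/mol in eight cases of ten; a single barrier is another matter: its median move, 2.9 kcal/mol, is at least twice the gap's, 0.6 kcal/mol; the 1.2 kcal/mol comes from the spread of the gaps' moves and says nothing of the error of the continuum model. With 1.1 kcal/mol, the move of this pair's gap lies within the allowance of 1.2 kcal/mol; the pair's order, called in the gas phase, comes too close to call in the conductor-like model of acetonitrile.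

How often such an estimate holds was counted on some computed cases of the class; for further cases it may hold less often.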